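Question: which bonds change in this step, and what does its barrier come to?

The ring of atoms in which the bonds change stands at the saddle point of the reaction as drawn, `C[Si](C)(C)[N:9]=[N+:3]=[N-:2].COC[C:6]#[CH:7]>>COC[c:6]1[n:2][n:3][n:9]([Si](C)(C)C)[cH:7]1`: its five reacting atoms are N9, N3, N2, C6 and C7. The step drawn here, read from left to right, is a 1,3-dipolar cycloaddition of an azide to an alkyne.

The azide `C[Si](C)(C)[N:9]=[N+:3]=[N-:2]` is trimethylsilyl azide. Its three nitrogens are linked in the chain N9, N3, N2, and N9 is the end that carries silicon, which in turn bears three methyl groups. As drawn, N9-N3 and N3-N2 are both double bonds; N3 carries a formal positive charge, N2 a formal negative charge, and N9 no formal charge. The alkyne `[CH:7]#[C:6]COC` is methyl propargyl ether. Its triple bond is C7-C6. C7 is the terminal carbon and bears one hydrogen. C6 bears a methylene group, and that methylene carries the oxygen of a methyl ether.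

The two molecules become linked at both ends of the azide chain. N9, the nitrogen with the silyl group, meets C7, the carbon with the hydrogen, and N9-C7 forms. N2, the bare end of the chain, meets C6, the carbon with the side chain, and N2-C6 forms. N3, the middle atom of the chain, takes part in neither new bond. N9-N3, N3-N2 and C7-C6 all remain as bonds, and none of the three breaks. The silyl group and the methoxymethyl side chain take part in no bond change.

The product is a triazole, a new ring of three nitrogens and two carbons: N9 holds the trimethylsilyl group, C6 the methoxymethyl group and C7 its hydrogen, while N3 and N2 hold no substituent.

Both barriers count from the separated molecules, at B3LYP-D3(BJ)/def2-SVP, with geometries and harmonic frequencies of that level, as ideal gases at 298.15 K and 1 atm each; in this class two molecules meet at the saddle point. The Gibbs free energy of activation is the electronic barrier plus the changes in zero-point energy and thermal enthalpy, plus the entropy term, which is minus the temperature times the change in entropy. This reaction's barrier: 15.0 kcal/mol in electronic energy, 27.7 kcal/mol in free energy; the correction is +12.7 kcal/mol. By itself the entropy term is +12.4 kcal/mol: two molecules that moved freely are one unit at the saddle point, and that motion is now vibration. Four in five of 132 counted reactions of the class show a correction from +11.5 kcal/mol to +14.1 kcal/mol, median +12.4 kcal/mol; here it lies inside that range. For a further reaction of the class: its electronic barrier plus 12.4 kcal/mol, margin 1.7 kcal/mol: enough in at least four of five counted reactions. Here: 15.0 kcal/mol plus 12.4 kcal/mol makes 27.4 kcal/mol, against 27.7 kcal/mol computed: 0.3 kcal/mol apart, inside the margin.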